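In `[H]/[C-:4]=C(\C)[N+:8]([C:9](=C)C)=[CH2:1]>>C=[C:9](C)/[CH:4]=C(/C)[N:8]=[CH2:1]`, C9-C4 forms and C9-N8 breaks. This step is classed by the bonds that change in it: a carbon-carbon bond forms and a carbon-nitrogen bond breaks; the other members are steps that start from one molecule, taken from a public data set and computed anew, that share this pattern. Membership goes by the changing bonds and by which of them share an atom, not by what else the molecule bears; the largest member has 10 non-hydrogen atoms. The reactant is a single open-chain molecule that carries two formal charges as drawn, a positive one on N8 and a negative one on C4. N8 bears three carbon atoms: the methylene end C1 through a double bond, C9 through a single bond, and an unlabelled carbon through a single bond. C9 is the inner carbon of an isopropenyl group: besides N8, it holds a methyl group and a double bond to a terminal methylene. The unlabelled carbon holds a methyl group and a double bond to C4, and C4 holds one hydrogen. In the reactant, C4 and C9 are linked through the unlabelled carbon and N8, a path of three bonds. The product is an uncharged open chain whose new bond is C9-C4. C4 now bears the isopropenyl group beside its hydrogen, and N8 now bears only C1 and the unlabelled carbon. Both barriers count from the minimum at the reactant end of the path, at B3LYP-D3(BJ)/def2-SVP in the gas phase, with geometries and harmonic frequencies of that level; in this class one molecule passes through the saddle point. Zero-point energy is what a molecule's vibrations keep at absolute zero; a barrier takes in its change from starting point to saddle point. This step's barrier goes from 11.1 kcal/mol in electronic energy to 9.5 kcal/mol with zero-point energy: by -1.6 kcal/mol. Four in five of 135 counted steps of the class show a correction from -2.8 kcal/mol to -1.0 kcal/mol, median -1.7 kcal/mol; this step's correction lies inside that range. With only the electronic barrier of a further step in hand: take off 1.7 kcal/mol, keep 1.1 kcal/mol as margin; at least four of five counted steps lay inside. What the median correction gives here, 9.4 kcal/mol, misses the computed 9.5 kcal/mol by 0.1 kcal/mol: inside the margin.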